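Notes to self on the step `Br[c:8]1o[cH:2][cH:5][cH:3]1.C=CC(=O)[CH:6]=[CH2:9]>>C=CC(=O)[C@@H:6]1[C@:8]2(Br)O[C@@H:2]([CH:5]=[CH:3]2)[CH2:9]1`. Start with what sits where. In `Br[c:8]1o[cH:2][cH:5][cH:3]1` the ring is five-membered, with the ring oxygen joined to both C8 and C2. C8 bears the bromine; C2, C5 and C3 each bear a hydrogen. In `C=CC(=O)[CH:6]=[CH2:9]` the carbonyl carbon is attached to C6, and C9 is the methylene end of that vinyl arm; the other vinyl arm stays as drawn. Two bonds form: C8-C6 forms, and C2-C9 forms. C3-C5 rises to a double bond, while C2-C5, C3-C8 and C6-C9 drop to single bonds. In the product `C=CC(=O)[C@H:6]1[CH2:9][C@@H:2]2[CH:5]=[CH:3][C@@:8]1(Br)O2` the oxygen bridges C8 and C2, and C8 carries no hydrogen. At the transition state the reacting atoms make a ring of six atoms, and its shape is exo, with the enone s-cis.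

Now what one would say from the structures alone. The forecaster reasoned that the ketone next to the reacting vinyl group makes that arm a willing taker of electrons. It thought that the ring oxygen pushes electron density toward C8 and C2. The forecaster argued that the bromine-bearing carbon would resist becoming quaternary, and that the s-cis enone would react somewhat less readily. The forecaster judged that the five-membered ring has to give up its cyclic stabilisation, and that the product carries a taut oxygen bridge. It expected the release of energy to stay behind that of an open-chain diene, and it expected a barrier of middling height.

Convention before any energy: barriers are counted from the separated molecules; unless something else is named they are given in electronic energy, in the gas phase, at ωB97M-V/def2-TZVP//B3LYP-D3(BJ)/def2-SVP. For this saddle point the calculation finds a barrier in electronic energy above the separated molecules at ωB97M-V/def2-TZVP//B3LYP-D3(BJ)/def2-SVP in the gas phase that comes to 18.0 kcal/mol. On the height of the climb: the blind forecast of 22.0 kcal/mol for the barrier in electronic energy above the separated molecules at ωB97M-V/def2-TZVP//B3LYP-D3(BJ)/def2-SVP in the gas phase came out 4.0 kcal/mol too high. The two sides of the step are linked by a reaction energy in electronic energy between the separate, relaxed molecules of the two sides at ωB97M-V/def2-TZVP//B3LYP-D3(BJ)/def2-SVP in the gas phase that comes to -17.0 kcal/mol. The blind forecast of -13.0 kcal/mol for the reaction energy in electronic energy between the separate, relaxed molecules of the two sides at ωB97M-V/def2-TZVP//B3LYP-D3(BJ)/def2-SVP in the gas phase came out 4.0 kcal/mol too high.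

Next, the same saddle point in other kinds of energy. Vibrations come in: going from electronic energy to electronic energy with zero-point energy at B3LYP-D3(BJ)/def2-SVP in the gas phase raises the barrier, counted from the separated molecules, by 1.3 kcal/mol. The enthalpy of activation is the difference in heat content between the transition state and the starting molecules, thermal terms included. Here going from electronic energy to enthalpy at B3LYP-D3(BJ)/def2-SVP in the gas phase moves the barrier, counted from the separated molecules, by 0.7 kcal/mol, which counts as about the same. The free energy is a different matter, and the result is a barrier in free energy (harmonic, 1 atm) above the separated molecules at ωB97M-V/def2-TZVP//B3LYP-D3(BJ)/def2-SVP in the gas phase that comes to 32.2 kcal/mol. With the low modes handled differently one gets a barrier in free energy (low modes after Grimme, 1 atm) above the separated molecules at ωB97M-V/def2-TZVP//B3LYP-D3(BJ)/def2-SVP in the gas phase that comes to 32.8 kcal/mol. Changing the standard state as well leaves a barrier in free energy (low modes after Grimme, 1 M) above the separated molecules at ωB97M-V/def2-TZVP//B3LYP-D3(BJ)/def2-SVP in the gas phase that comes to 30.9 kcal/mol.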